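`Fc1cccc([C:9]#[N+:3][S-:7])c1.CS[CH:1]=[CH2:8]`

The bonds to be made are C9-C1 and S7-C8, and the multiple bonds to be reduced are C9-N3 and C1-C8, as this drawing has it: `Fc1cccc([C:9]#[N+:3][S-:7])c1.CS[CH:1]=[CH2:8]>>CS[C@@H:1]1[C:9](c2cccc(F)c2)=[N:3][S:7][CH2:8]1`. The step drawn here, read from left to right, is a 1,3-dipolar cycloaddition of a nitrile sulfide to an alkene.

The left-hand molecule is an aryl nitrile sulfide. Its three-atom chain runs from C9 through N3 to S7, with a triple bond drawn between C9 and N3, a formal plus charge on N3 and a formal minus charge on S7. C9 also carries a phenyl ring, and that ring has a fluorine atom meta to C9. The aryl ring and its fluorine come through the step unchanged as drawn.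

The partner is methyl vinyl sulfide, an alkene with its double bond between C1 and C8. C1 is the inner alkene carbon: it carries one hydrogen and the sulfur of the methylsulfanyl group. C8 is the terminal carbon, a methylene end with two hydrogens.

The drawing fixes which end goes where. C9, the carbon end of the nitrile sulfide, joins C1, the carbon with the sulfur substituent. S7, the sulfur end, joins C8, the methylene end. C9-N3 drops to a double bond and C1-C8 drops to a single bond.

The product is a new ring of five atoms, one sulfur, one nitrogen and three carbons, with the formal charges gone. C9 keeps its aryl ring, and C1 keeps its methylsulfanyl group and has become a stereocentre, drawn as a single configuration.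

Electronic energies in the gas phase, barriers from the separated molecules; both levels on geometries from B3LYP-D3(BJ)/def2-SVP. Between B3LYP/def2-SVP and B3LYP-D3(BJ)/def2-SVP this step's barrier moves by -11.3 kcal/mol: from 17.1 kcal/mol to 5.8 kcal/mol. In its class, 453 steps computed alike, the same change comes to -9.6 kcal/mol in the median and to between -11.5 kcal/mol and -7.5 kcal/mol in eight of ten: this step lies inside that span. For a next step of this class computed alike: add the class's median to the barrier at B3LYP/def2-SVP and allow for 2.1 kcal/mol: so near the sum came to the barrier at B3LYP-D3(BJ)/def2-SVP in eight of ten or more of these steps. This step's own sum, 7.5 kcal/mol, misses its barrier at B3LYP-D3(BJ)/def2-SVP by 1.7 kcal/mol: within the allowance.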